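A: The forecaster could see the reacting structures, the bonds that change, the level and the medium, and it could see no number of the calculation. Everything starts from this drawing: `COc1cccc([C:8]2=[C:3](C(F)(F)F)[CH2:9][O:2][C:1](=O)[CH2:5]2)c1>>COc1cccc([C:8]([C:3](C(F)(F)F)=[CH2:9])=[CH2:5])c1.O=[C:1]=[O:2]`.

B: Read the left side for me.

A: It is a six-membered ring made of C1, O2, C9, C3, C8 and C5. C1 carries the carbonyl oxygen, C3 carries the trifluoromethyl group, and C8 carries the aryl ring with its methoxy group. The ring double bond lies between C8 and C3. On the right stand an open diene and carbon dioxide.

A: As drawn, from left to right, this step is a retro-hetero-Diels-Alder loss of carbon dioxide from a 3,6-dihydro-2-pyranone to a diene.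

B: Which bonds have to change?

A: C5-C1 and C9-O2 break. C5-C8 rises to a double bond, and so does C3-C9, which leaves C5 and C9 as the two methylene ends of the diene. O2-C1 rises to a double bond as well, and C8-C3 drops to a single bond. C1 and O2 leave with the carbonyl oxygen as carbon dioxide.

B: Two different kinds of bond break. What did the forecaster make of that?

A: The forecaster reasoned that the two bonds should make unequal progress. It thought C9-O2 the weaker of the two. It argued that the aryl group on C8 should assist that stretching by spreading positive character over C8, C3 and C9. It expected O2 to keep negative character on the departing carbon dioxide unit. The forecaster expected C9-O2 to be longer than C5-C1 at the saddle point, with C5-C1 only partly stretched.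

B: And the height of the barrier?

A: The forecaster judged that the lost stabilisation of the ester and the opening of the ring should each count for only a modest amount. It also thought that the trifluoromethyl group on C3 should raise the barrier modestly. It guessed a figure for the barrier from these considerations.

B: And the look of the saddle point?

A: It expected a central saddle point, with both breaking bonds substantially stretched.

B: Now the calculation. What are the terms for the energies?

A: Barriers are counted from the reactant at its lowest located minimum; unless something else is named they are given in electronic energy, in the gas phase, at ωB97M-V/def2-TZVP//B3LYP-D3(BJ)/def2-SVP.

B: How high does the saddle point stand?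

A: Keeping the structures of the saddle point and of the minima on both sides as B3LYP-D3(BJ)/def2-SVP gave them, the barrier in electronic energy above the reactant at its lowest located minimum in the gas phase is 37.4 kcal/mol at B3LYP-D3(BJ)/def2-SVP, 46.4 kcal/mol at M06-2X/6-31G(d), 41.3 kcal/mol at ωB97X-D/6-311+G(d,p), 45.3 kcal/mol at ωB97X-D/def2-SVP and 43.1 kcal/mol at ωB97M-V/def2-TZVP. The blind forecast of 38.0 kcal/mol for the barrier in electronic energy above the reactant at its lowest located minimum at ωB97M-V/def2-TZVP//B3LYP-D3(BJ)/def2-SVP in the gas phase came out 5.1 kcal/mol too low.

B: Does a continuum medium move that figure?

A: Going from the gas phase to the SMD (solvation model based on density) continuum model of acetonitrile at B3LYP-D3(BJ)/def2-SVP, in electronic energy, moves the barrier, counted from the reactant at its lowest located minimum, by 0.1 kcal/mol, which counts as about the same. Going from the gas phase to the SMD (solvation model based on density) continuum model of toluene at B3LYP-D3(BJ)/def2-SVP, in electronic energy, moves the barrier, counted from the reactant at its lowest located minimum, by 0.4 kcal/mol, which counts as about the same.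

B: And the two sides of the reaction, set against each other?

A: Between them the calculation places a reaction energy in electronic energy between the separate, relaxed molecules of the two sides at ωB97M-V/def2-TZVP//B3LYP-D3(BJ)/def2-SVP in the gas phase that comes to 1.6 kcal/mol.

B: On to the geometry. Take the carbon-carbon bond of the ring that breaks.

A: The optimised structures give a C5-C1 distance of 1.52 Å at the reactant end of the path and a C5-C1 distance of 1.74 Å at the transition state. The forecast of 2.15 Å for C5-C1 came out 0.41 Å too long.

B: And the carbon-oxygen bond on the other side of the ring?

A: The computed path carries a C9-O2 distance of 1.43 Å at the reactant end of the path and a C9-O2 distance of 2.22 Å at the transition state. The forecast of 2.35 Å for C9-O2 came out 0.13 Å too long, which counts as a hit.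

B: Lengths alone compare two different kinds of bond. How far has each bond come in electronic terms?

A: Bond orders are Wiberg bond orders in the IAO basis and charges are IAO charges, at B3LYP-D3(BJ)/def2-SVP. At the saddle point the two breaking bonds show this: the bond order of C5-C1 at the transition state, 0.64, is larger than that of C9-O2, 0.26.

B: And the bonds that end up double?

A: The same structure has a C5-C8 bond order of 1.25 at the transition state, a C3-C9 bond order of 1.53 and an O2-C1 bond order of 1.52. Beside them stands a C8-C3 bond order of 1.29.

B: How does that read as progress along the path?

A: C5-C1 has made 33% of its change in bond order, and C9-O2 has made 73% of its change in bond order. Along the path C5-C1 lags behind C9-O2. The path has a single stage.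

B: Where does that place the saddle point?

A: On average the two breaking bonds stand at 53% of their change in bond order at the transition state. The blind forecast that the transition state would be central holds: the saddle point is central.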